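Start with what the forecaster had on the desk: the two drawn molecules, the product, the list of bonds that change, and the question asked. What was missing? Every number of the calculation. Keep that in mind as you read on.

Look at the structures yourself. Partner A is `[CH2:9]=[N+:6]([O-:1])CC`, which bears O1, N6 and C9, and partner B is `[CH2:5]=[C:2](C)[N+](=O)[O-]`, which bears C2 and C5. In the product `CC[N:6]1[CH2:9][CH2:5][C@:2](C)([N+](=O)[O-])[O:1]1` these atoms sit in one ring of five members as drawn. Two new bonds are needed for that. C9-C5 forms, and O1-C2 forms. You can also read off that C2 bears both a methyl group and a nitro group, while C5 is a plain methylene end, as is C9.

How did the forecaster go from there to its guesses? The forecaster reasoned that the nitro group on C2 would make the alkene hungry for electrons and would push its empty orbital toward C5. It thought that the filled orbital of the other molecule would be the one to count, so that the carbon-carbon contact should be the tighter of the two at the saddle point. The oxygen was expected to hang back. The forecaster argued that C2 would be hard to approach with two groups on it, and that the nitro group could carry negative charge at C2 for a while. For the height of the climb, the forecaster judged that this pairing of molecules should react easily from their complex. And with both new bonds expected to be long still, the forecaster concluded that the saddle point should lie on the reactant side of the path.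

Now to the calculation, and geometry comes before energy. Where does the carbon-carbon contact stand? The optimised saddle point, endo with its reacting atoms in a ring of five, has a C9-C5 distance of 2.05 Å at the transition state. On that carbon-carbon contact, the forecast of 2.16 Å for C9-C5 came out 0.11 Å too long, which counts as a hit. And the oxygen end? There you find an O1-C2 distance of 2.28 Å. The forecast of 2.48 Å for O1-C2 came out 0.20 Å too long. For scale, the ring once closed shows a C9-C5 distance of 1.54 Å at the product end of the path and an O1-C2 distance of 1.41 Å.

Lengths are one way of asking how far a bond has come; bond orders are another. A word on terms: by bond order is meant the Wiberg bond order in the IAO basis, by charge the IAO charge, at B3LYP-D3(BJ)/def2-SVP. Computed in this way, C9-C5 has made 46% of its change in bond order at the transition state, and O1-C2 has made 22% of its change in bond order. What does the motion across the saddle look like? The structure has a single imaginary frequency of 377i cm-1, and C9-C5 makes up 85% of the stretching of the two forming bonds in the imaginary mode. If you want one figure for both bonds, the two forming bonds have made 34% of their change in bond order on average at the transition state. Where on the path does that put the saddle point? The blind forecast that the transition state would be early holds: this is an early transition state.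

That leaves the energies, and you need the convention before you see any of them: energies are given in electronic energy at ωB97M-V/def2-TZVP//B3LYP-D3(BJ)/def2-SVP in the gas phase, unless something else is named, and a barrier is counted from the complex of the two partners. What lies at the far end of the path? The ring closure comes with a reaction energy of -29.8 kcal/mol in electronic energy between the minima at the two ends of the path at ωB97M-V/def2-TZVP//B3LYP-D3(BJ)/def2-SVP in the gas phase. How high is the climb that stands in front of it? The calculation arrives at a barrier in electronic energy above the complex of the two partners at ωB97M-V/def2-TZVP//B3LYP-D3(BJ)/def2-SVP in the gas phase that comes to 14.2 kcal/mol. Set against this value, the blind forecast of 10.5 kcal/mol for the barrier in electronic energy above the complex of the two partners at ωB97M-V/def2-TZVP//B3LYP-D3(BJ)/def2-SVP in the gas phase came out 3.7 kcal/mol too low.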